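The forecaster in this case could read the drawn structures and the bonds that change, but it could see no number from the calculation. The reaction as drawn is `O=c1o[cH:1][c:5](C(F)(F)F)[cH:4][cH:6]1.C[C:7]#[C:2]C(F)(F)F>>C[C:7]1=[C:2](C(F)(F)F)[C@@H:6]2C(=O)O[C@H:1]1[C:5](C(F)(F)F)=[CH:4]2`. As drawn, from left to right, this step is a Diels-Alder reaction of a 2-pyrone with an alkyne. Partner A is `O=c1[cH:6][cH:4][c:5](C(F)(F)F)[cH:1]o1`, which bears C1, C4, C5 and C6, and partner B is `C[C:7]#[C:2]C(F)(F)F`, which bears C2 and C7.

Partner A is a six-membered ring of five carbons and one oxygen. C1 is bonded to the ring oxygen, C6 is bonded to the carbonyl carbon, and C5 carries a trifluoromethyl group. C4 stands between C5 and C6. In partner B, C7 carries the methyl group and C2 carries a trifluoromethyl group. Two bonds form, C6-C2 and C1-C7. The product is bicyclic, with the ester group as a bridge between C1 and C6, and it is drawn with double bonds at C4-C5 and C2-C7.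

The forecaster assumed that the ring of partner A would act as the diene, with C1 and C6 as its termini. It reasoned that the lactone carbonyl and the trifluoromethyl group on C5 would both deactivate this diene. It also reasoned that the alkyne would be electron poor because of its own trifluoromethyl group. The electronic push of such a pairing should be weak. The forecaster thought that an alkyne would be a stiffer and less willing partner than an alkene, and it thought that the ring would have to give up some stabilization. The forecaster concluded that the barrier would be raised by all of these.

The two new bonds were expected to differ. The forecaster argued, mistakenly, that the lone pair of the ring oxygen would enrich C1 and make it the more nucleophilic terminus, when in fact that lone pair enriches the far terminus, C6. It reasoned that C7 would be the more electrophilic end of the alkyne, remote from the trifluoromethyl group. On those premises, the C1-C7 bond should be the further advanced of the two. The forecaster expected C6-C2 to lag, since that bond would join what it took to be the carbonyl-deactivated terminus to the carbon with the trifluoromethyl group. The transition state should look neither very product-like nor very reactant-like. The forecaster judged that it would be central.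

On the question of height, energies are given in electronic energy at ωB97M-V/def2-TZVP//B3LYP-D3(BJ)/def2-SVP in the gas phase, unless something else is named, and a barrier is counted from the separated molecules. Keeping the structures of the saddle point and of the minima on both sides as B3LYP-D3(BJ)/def2-SVP gave them, the barrier in electronic energy above the separated molecules in the gas phase is 16.7 kcal/mol at B3LYP-D3(BJ)/def2-SVP, 21.8 kcal/mol at B3LYP-D3(BJ)/def2-TZVP, 18.5 kcal/mol at M06-2X/6-31G(d), 20.5 kcal/mol at ωB97X-D/def2-SVP and 21.9 kcal/mol at ωB97M-V/def2-TZVP. The blind forecast of 29.0 kcal/mol for the barrier in electronic energy above the separated molecules at ωB97M-V/def2-TZVP//B3LYP-D3(BJ)/def2-SVP in the gas phase came out 7.1 kcal/mol too high. Going from the gas phase to a conductor-like polarizable continuum model of toluene at B3LYP-D3(BJ)/def2-SVP, in electronic energy, moves the barrier, counted from the separated molecules, by 0.5 kcal/mol, which counts as about the same. The overall step has a reaction energy in electronic energy between the separate, relaxed molecules of the two sides at ωB97M-V/def2-TZVP//B3LYP-D3(BJ)/def2-SVP in the gas phase that comes to -42.6 kcal/mol.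

The frontier orbitals of the separate molecules come next. Partner A has the HOMO of partner A at -7.3 eV at B3LYP-D3(BJ)/def2-SVP and the LUMO of partner A at -2.4 eV at B3LYP-D3(BJ)/def2-SVP. Partner B has the HOMO of partner B at -8.2 eV at B3LYP-D3(BJ)/def2-SVP and the LUMO of partner B at 0.1 eV at B3LYP-D3(BJ)/def2-SVP. Of the two orbital pairings, the gap from the HOMO of partner B to the LUMO of partner A at B3LYP-D3(BJ)/def2-SVP, 5.8 eV, is smaller than the gap from the HOMO of partner A to the LUMO of partner B at B3LYP-D3(BJ)/def2-SVP, 7.4 eV. For the cost of distortion, the electronic distortion energy of partner B at B3LYP-D3(BJ)/def2-SVP in the gas phase, 14.9 kcal/mol, is smaller than that of partner A, 18.7 kcal/mol. The same analysis gives an electronic interaction energy of -16.8 kcal/mol between the two distorted partners at the transition state at B3LYP-D3(BJ)/def2-SVP in the gas phase.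

The saddle point has a single imaginary frequency of 445i cm-1. In that mode, C6-C2 makes up 40% of the stretching of the two forming bonds in the imaginary mode, and C1-C7 makes up 60% of the stretching of the two forming bonds in the imaginary mode. Now the geometry of the saddle point, one new bond at a time. The optimised structure has C6-C2 at 2.25 Å at the transition state. The forecast of 2.45 Å for C6-C2 came out 0.20 Å too long. At the oxygen end of the ring, the structure has C1-C7 at 2.25 Å. The forecast of 2.15 Å for C1-C7 came out 0.10 Å too short, which counts as a hit. The product carries C6-C2 at 1.53 Å at the product end of the path and C1-C7 at 1.53 Å.

How far have the bonds come at the saddle point? Here the bond orders are of Wiberg's kind, in the IAO basis and the charges are IAO charges, at B3LYP-D3(BJ)/def2-SVP. The computed structure has C6-C2 with a bond order of 0.31 at the transition state and C1-C7 with a bond order of 0.31. Within the old framework it has C2-C7 with a bond order of 2.39, C4-C5 with a bond order of 1.39 and C5-C1 with a bond order of 1.36. Along the path the bonds change in one stage. At the transition state, C1-C7 and C6-C2 are about equally far along, and the structure has a synchronicity of 1.00 at the transition state. The two forming bonds have made 32% of their change in bond order on average at the transition state. The blind forecast that the transition state would be central does not hold: this is an early transition state.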